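`C[Si](C)(C)C[C@@:1](C)([C:7](=[O:5])[O-:4])[N+:2](=[O:9])[O-:10]`

Student: What happens, bond by bond, when this anion gives up carbon dioxide?

Tutor: Let us start with what the drawing shows, and go slowly. C1 carries four groups: a methyl group, a methylene that leads on to the trimethylsilyl group, the nitro group through N2, and the carboxylate group through C7. C7 holds O4 and O5, and N2 holds O9 and O10. The silicon is attached to that methylene, so it stands one carbon away from C1. Here is the reaction as drawn: `C[Si](C)(C)C[C@@:1](C)([C:7](=[O:5])[O-:4])[N+:2](=[O:9])[O-:10]>>C[Si](C)(C)C[C:1](C)=[N+:2]([O-:9])[O-:10].[C:7](=[O:5])=[O:4]`. The step drawn here, read from left to right, is a loss of carbon dioxide from a nitroacetate anion.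

Now compare the two sides. C7-C1 breaks, and it is the one bond drawn as breaking. O4-C7 rises to a double bond, which gives the carbon dioxide on the right. C1-N2 rises to a double bond as well, and N2-O9 drops to a single bond. The negative charge that the left side draws on O4 stands on O9 on the right, while O10 carries its negative charge on both sides. C1 has four neighbours on the left and three on the right.

Those are the drawn facts; the numbers need two conventions. Unless the sentence names something else, read every energy as electronic energy at B3LYP-D3(BJ)/ma-def2-SVP (with p functions on hydrogen) in a conductor-like polarizable continuum model of water and every barrier as measured from the minimum at the reactant end of the path; the geometries were optimised in that medium too. In the same way, by bond order is meant the Wiberg bond order in the IAO basis, by charge the IAO charge.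

Now follow the path and keep your eye on C7-C1. At 4% of the stretch of the path in which the bonds change, the electronic energy at B3LYP-D3(BJ)/ma-def2-SVP (with p functions on hydrogen) in a conductor-like polarizable continuum model of water is 3.0 kcal/mol above the minimum at the reactant end of the path, with C7-C1 at 1.66 Å (bond order 0.79). Where on the stretch does C7-C1 reach the middle of its change? C7-C1 has made half of its change by 50% of the stretch of the path in which the bonds change. Where does the transition state lie? 70% of that stretch lies before the transition state. How high does it stand? The calculation gives a 13.6 kcal/mol barrier at B3LYP-D3(BJ)/ma-def2-SVP (with p functions on hydrogen) in a conductor-like polarizable continuum model of water, in electronic energy, above the minimum at the reactant end of the path. Beside it stands an 18.5 kcal/mol barrier at ωB97M-V/def2-TZVP//B3LYP-D3(BJ)/ma-def2-SVP (with p functions on hydrogen) in a conductor-like polarizable continuum model of water, in electronic energy, above the minimum at the reactant end of the path. Is that transition state early or late? Early or late is judged here by the bond order: the breaking bond has come 75% of its way at the transition state (early under 40%, late over 60%), which makes it late; the place on the way, in per cent of the stretch, is a second measure. The path has a single stage.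

Go on along the path and look at C7-C1 once more. At 75% of the stretch of the path in which the bonds change, the electronic energy at B3LYP-D3(BJ)/ma-def2-SVP (with p functions on hydrogen) in a conductor-like polarizable continuum model of water is 13.5 kcal/mol above the minimum at the reactant end of the path, with C7-C1 at 2.36 Å (bond order 0.17). The point at 75% of that stretch is not the path's end: its energy stands 5.1 kcal/mol above the minimum at the product end of the path. The step carries a reaction energy of 8.4 kcal/mol at B3LYP-D3(BJ)/ma-def2-SVP (with p functions on hydrogen) in a conductor-like polarizable continuum model of water, in electronic energy, between the minima at the two ends of the path.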